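Reaction to work through, drawn with its labels: `COC(=O)[C:4]1=[C:7](c2ccoc2)[C@@H:5]2CC[C@H:1]1[C:8]2=[O:2]>>COC(=O)[C:4]1=[CH:1]CC[CH:5]=[C:7]1c1ccoc1.[C-:8]#[O+:2]`.

C5-C8 and C1-C8 are the two bonds that break, and no bond forms between atoms that were apart in the reactant. C8 leaves with O2 as carbon monoxide. The reactant is a ketone whose carbonyl carbon, C8, is joined to both C1 and C5. Those two atoms belong to a six-membered all-carbon ring, which runs C1, C4, C7, C5, then through two unlabelled methylene carbons back to C1. C8 and its two neighbours close a second path between C1 and C5, one atom long. C4 and C7 share the one carbon-carbon double bond of the reactant. C4 carries a methyl ester group. C7 carries a furan ring, attached through a ring carbon that has no bond to the furan oxygen. C1 and C5 each carry one hydrogen, and each sits next to a double-bond carbon: C1 next to C4, C5 next to C7. In the organic product, C4-C1 rises to a double bond, C5-C7 rises to a double bond, and C7-C4 drops to a single bond; in the carbon monoxide, C8-O2 rises to a triple bond. The new pair of double bonds makes a diene, and C1 and C5 each end up as a double-bond carbon bearing one hydrogen.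

53 reactions that we have computed ourselves make up a card (a summary in numbers, counted over reactions of one class) of this reaction's class: each is, as drawn, a cheletropic loss of carbon monoxide from a cyclic ketone to a diene; all of them start from a norborn-2-en-7-one with hydrogen or a methoxy, methoxycarbonyl, methyl, phenyl or trifluoromethyl group on a double-bond carbon of the ring; in all they have 14 to 20 non-hydrogen atoms. The card's reactions differ from one another in the group on the other double-bond carbon. A barrier counts from the minimum at the reactant end of the path; all energies are electronic, at ωB97M-V/def2-TZVP//B3LYP-D3(BJ)/def2-SVP in the gas phase. 37.9 kcal/mol is the card's median barrier, and 36.0 kcal/mol to 39.9 kcal/mol holds eight of ten of its barriers. For a member left out, the estimate by the others' median lies 1.2 kcal/mol from its calculated barrier on the mean; it comes within two kcal/mol for 81% of the members. Left out in its turn, this reaction is given 37.9 kcal/mol. Computed, this reaction's barrier comes to 39.0 kcal/mol. The range of eight in ten of the card's barriers has this one inside it. By 1.1 kcal/mol the estimate is too low: a miss about as large as the card's mean error, 1.2 kcal/mol. The card tells the two breaking bonds by their length: in each of its reactions the shorter one and the longer one; at the saddle point, eight of ten of the card's reactions show the shorter breaking bond (C1-C8 here) at 2.03 Å to 2.10 Å; estimate 2.07 Å, calculation 2.07 Å; eight of ten of the card's reactions show the longer breaking bond (C5-C8 here) at 2.11 Å to 2.23 Å; estimate 2.14 Å, calculation 2.16 Å.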